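Which groups sit on the reacting atoms? The hydrogen member shows the whole change as drawn: `[CH:9]#[N+:8][O-:1].CC1(C)CC(C)(C)[C:2]1=[S:3]>>CC1(C)CC(C)(C)[C:2]12[O:1][N:8]=[CH:9][S:3]2`. One partner, `CC1(C)CC(C)(C)[C:2]1=[S:3]`, is the same in all four members. Its C2 carries S3 by a double bond and stands in a ring of four carbon atoms. Both ring neighbours of C2 carry two methyl groups each, and the remaining ring atom belongs to a methylene group. The other partner is a chain of three atoms, C9, N8 and O1, with a triple bond between C9 and N8, a positive formal charge on N8 and a negative one on O1. N8 and O1 carry no other group in any member. The group that varies stands on C9: hydrogen in `C#[N+][O-]`, chlorine in `[O-][N+]#CCl`, bromine in `[O-][N+]#CBr` and a cyano group in `N#CC#[N+][O-]`.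

What do the four reactions share? In each, C9-S3 forms and O1-C2 forms, and S3-C2 drops to a single bond. The reacting atoms C9, N8, O1, C2 and S3 form a ring of five atoms at the transition state. The product of the hydrogen member is drawn as `CC1(C)CC(C)(C)[C:2]12[O:1][N:8]=[CH:9][S:3]2`, with C9 doubly bonded to N8. In this product C2 belongs to two rings, and the group on C9 stands between S3 and N8 in the new ring.

What separates the members as drawn? The ring size, the new bonds and the atoms that take them up are the same in all four, so the difference lies in the atom bound to C9. That atom sits directly on a reacting centre, two bonds from O1. The chloro and bromo members share a halogen atom at this place. In the cyano member a carbon atom stands on C9, itself triply bonded to a nitrogen atom. The hydrogen member carries a hydrogen atom there.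

How high is the barrier in each member? For the energies from here on, here the level is ωB97M-V/def2-TZVP//B3LYP-D3(BJ)/def2-SVP in the gas phase, energies are told in electronic energy and a barrier is measured from the separated molecules, save where something else is named. Across the series, in rising order of the barrier in electronic energy above the separated molecules at ωB97M-V/def2-TZVP//B3LYP-D3(BJ)/def2-SVP in the gas phase: the chloro member, 5.5 kcal/mol; the bromo member, 6.6 kcal/mol; the hydrogen member, 9.6 kcal/mol, and the cyano member, 9.8 kcal/mol, about the same. The series covers a range of 4.3 kcal/mol between the lowest and the highest value of the barrier in electronic energy above the separated molecules at ωB97M-V/def2-TZVP//B3LYP-D3(BJ)/def2-SVP in the gas phase in the series.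

Where on the path does the transition state lie? From this point on, bond orders are Wiberg bond orders in the IAO basis and charges are IAO charges, at B3LYP-D3(BJ)/def2-SVP. In the calculation, the transition state is early in all four members. Which of the two new bonds has come further in the cyano member? At the transition state of the cyano member, O1-C2 is less advanced than C9-S3. There, C9-S3 stands at 33% of its change in bond order at the transition state of the cyano member, and O1-C2 stands at 16% of its change in bond order.

How far apart do O1 and C2 stand at the transition state? In the optimised structures, in rising order of the length of O1-C2 at the transition state: the hydrogen member, 2.54 Å; the bromo member, 2.59 Å; the chloro member, 2.65 Å; the cyano member, 2.69 Å. Does that distance go along with the barrier?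

Among the four members, in three of the five pairs that differ in both, the lower barrier in electronic energy above the separated molecules at ωB97M-V/def2-TZVP//B3LYP-D3(BJ)/def2-SVP in the gas phase goes with the longer O1-C2 distance at the transition state, in the other two with the shorter: the two do not go one way together.

C9 carries the varied group, and the charge on it is the next quantity. For the computed charges, in rising order of the charge on C9 at the transition state: the hydrogen member, -0.13 e, and the bromo member, -0.12 e, about the same; the chloro member, -0.06 e; the cyano member, -0.03 e. Does the charge on C9 at the transition state go along with the barrier?

Among the four members, in two of the four pairs that differ in both, the lower barrier in electronic energy above the separated molecules at ωB97M-V/def2-TZVP//B3LYP-D3(BJ)/def2-SVP in the gas phase goes with the more negative charge on C9 at the transition state, in the other two with the less negative: the two do not go one way together; in one further pair the barrier differs though that charge does not.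

The last quantity compares the two sides of the reaction, the separated partners and the product. In the calculation, in rising order of the reaction energy in electronic energy between the separate, relaxed molecules of the two sides at ωB97M-V/def2-TZVP//B3LYP-D3(BJ)/def2-SVP in the gas phase: the chloro member, -55.0 kcal/mol; the bromo member, -52.3 kcal/mol; the cyano member, -46.4 kcal/mol; the hydrogen member, -45.1 kcal/mol. Does the reaction energy go along with the barrier here?

Among the four members, in every pair that differs in both, the lower barrier in electronic energy above the separated molecules at ωB97M-V/def2-TZVP//B3LYP-D3(BJ)/def2-SVP in the gas phase goes with the lower reaction energy between the separate, relaxed molecules of the two sides.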